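`C[N+:5](C)([O-:6])[CH2:2][CH2:9]C1CCC1`

We start with what has to happen to the bonds. H9-O6 forms, H9-C9 breaks, C2-N5 breaks, and C9-C2 rises to a double bond. Written out for the cyclobutyl member, that is `C[N+:5](C)([O-:6])[CH2:2][CH2:9]C1CCC1>>C[N:5](C)[OH:6].C1CC([CH:9]=[CH2:2])C1`. O6 carries the formal negative charge, N5 the formal positive charge, and H9 passes from C9 to O6 in the same step.

Now we look at what differs. Our two reactants are `C[N+:5](C)([O-:6])[CH2:2][CH2:9]C1CCC1`, the cyclobutyl member, and `CC(C)C[CH2:9][CH2:2][N+:5](C)(C)[O-:6]`, the isobutyl member. The one thing we have changed is the group on C9, and C9 is itself a reacting atom: it gives up H9 and takes on the new double bond to C2. The change sits directly on an atom that loses a bond.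

That leaves us three things to ask. Does a group placed right there touch the barrier? Does H9-C9 stand at a different stage at the saddle point in one member than in the other? And where does each reaction end up?

Before we write down any energy, we fix our terms: the level is ωB97M-V/def2-TZVP//B3LYP-D3(BJ)/def2-SVP in the gas phase and the energies are given in electronic energy, unless something else is named; a barrier is counted from the reactant at its lowest located minimum. Take the barrier, then. In the calculation, going from the isobutyl member to the cyclobutyl member lowers the barrier in electronic energy above the reactant at its lowest located minimum at ωB97M-V/def2-TZVP//B3LYP-D3(BJ)/def2-SVP in the gas phase by 1.3 kcal/mol, from 28.8 kcal/mol to 27.5 kcal/mol.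

Now we turn to the transition states, and for those we need a measure of bond change: the bond orders are of Wiberg's kind, in the IAO basis, at B3LYP-D3(BJ)/def2-SVP. The group sits on C9. The bond to ask about next is H9-C9, then H9-O6, which takes up the same hydrogen, and then C2-N5, which starts at the neighbour of C9. Setting the two members side by side over those bonds, the two members are about the same in the mean share of their change in bond order that the three forming and breaking bonds have made, the share of its change in bond order that H9-O6 has made, the share of its change in bond order that H9-C9 has made, the share of its change in bond order that C2-N5 has made and the synchronicity, all at the transition state.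

Within each member, how do the bonds stand against one another? At the transition state of the cyclobutyl member, H9-O6, H9-C9 and C2-N5 are about equally far along. Turning to the isobutyl member, at the transition state of the isobutyl member, H9-C9 and H9-O6 are about equally far along. We then pair C2-N5 with H9-C9: at the transition state of the isobutyl member, C2-N5 and H9-C9 are about equally far along. Where on the path does the saddle point stand? The transition state is central in both members.

Where does each reaction end, once the products have separated? In the calculation, the reaction energy in electronic energy between the separate, relaxed molecules of the two sides at ωB97M-V/def2-TZVP//B3LYP-D3(BJ)/def2-SVP in the gas phase for the isobutyl member, 6.4 kcal/mol, and that for the cyclobutyl member, 6.3 kcal/mol, are about the same. Back to the barrier to close: the barrier in electronic energy above the reactant at its lowest located minimum at B3LYP-D3(BJ)/def2-SVP in the gas phase for the isobutyl member, 18.9 kcal/mol, and that for the cyclobutyl member, 19.4 kcal/mol, are about the same.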